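`C[CH2:6][CH2:4][S@@:5](C)=[O:3]>>C[CH:6]=[CH2:4].C[S:5][OH:3]`

`C[S@@:5](=[O:3])[CH2:4][CH2:6]C#N>>C[S:5][OH:3].N#C[CH:6]=[CH2:4]`

Read from left to right, both reactions drawn here are of one class: each is a sulfoxide syn elimination.

Both reactions share the same core: a sulfoxide sulfur, S5, double-bonded to oxygen O3 and carrying a methyl group and a carbon chain attached through C4. The propyl member starts from methyl propyl sulfoxide, the 2-cyanoethyl member from 2-cyanoethyl methyl sulfoxide. In each reaction the H6-O3 bond forms, and the H6-C6 and C4-S5 bonds break. C6-C4 rises to a double bond, and S5-O3 drops to a single bond. The one group that is changed sits on C6, the atom whose bond to H6 breaks, which is next to C4: the propyl member has a methyl group there, the 2-cyanoethyl member a cyano group. Both reactions give methanesulfenic acid, in which S5 keeps its methyl group and O3 bears the former H6. The other product is propene from the propyl member and acrylonitrile from the 2-cyanoethyl member.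

The numbers compared are electronic energies in the gas phase; which barrier is the lower is said only for gaps over 1.0 kcal/mol; a barrier means, for both members, the height above the reactant at its lowest located minimum; the geometries come from B3LYP-D3(BJ)/def2-SVP for both levels. At B3LYP-D3(BJ)/def2-SVP one finds a barrier of 24.6 kcal/mol for the propyl member and of 18.6 kcal/mol for the 2-cyanoethyl member; the 2-cyanoethyl member's is the lower by 6.0 kcal/mol. The propyl member's barrier stands at 32.3 kcal/mol and the 2-cyanoethyl member's at 25.1 kcal/mol at B3LYP-D3(BJ)/def2-TZVP: the two lie 7.2 kcal/mol apart, and the 2-cyanoethyl member has the lower barrier. With the change of level the propyl member's barrier moves by +7.7 kcal/mol and the 2-cyanoethyl member's by +6.5 kcal/mol: the gap (the 2-cyanoethyl member's barrier less the propyl member's) goes from -6.0 kcal/mol to -7.2 kcal/mol and so moves by 1.2 kcal/mol. Over 74 counted pairs, made of 69 reactions of this class, the median size of a barrier's move is 6.2 kcal/mol, that of a gap's move 0.7 kcal/mol; 1.5 kcal/mol or less holds for eight of ten gaps; among the 59 pairs with a called gap at B3LYP-D3(BJ)/def2-SVP the order is the same at B3LYP-D3(BJ)/def2-TZVP for 54, the other way round for none and too close to call for 5; this pair is among those counted. For a further pair of this class, the gap at B3LYP-D3(BJ)/def2-SVP stands for the gap at B3LYP-D3(BJ)/def2-TZVP, give or take 1.5 kcal/mol in eight cases of ten; a single barrier is another matter: its median move, 6.2 kcal/mol, is at least twice the gap's, 0.7 kcal/mol; how true either level is lies outside these numbers. The gap of this pair moves by 1.2 kcal/mol, which lies within the 1.5 kcal/mol of eight in ten; the order of the two holds, with the 2-cyanoethyl member the lower at B3LYP-D3(BJ)/def2-SVP as at B3LYP-D3(BJ)/def2-TZVP.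

How often such an estimate holds was counted on some computed cases of the class; for further cases it may hold less often.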